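`Clc1cccc([C@H:2]([O:9][CH:5]=[CH2:4])[CH:6]=[CH2:3])c1`

Bonds to make and break: C4-C3 forms between two methylene ends, and O9-C2 breaks at the carbon that carries the aryl ring.

Note on the starting material, `Clc1cccc([C@H:2]([O:9][CH:5]=[CH2:4])[CH:6]=[CH2:3])c1`: it is an ether, with O9 joined to two carbon arms. One arm is a plain vinyl group: C5 sits on the oxygen and is double-bonded to C4, a bare methylene end. The other arm starts at C2, a saturated carbon with four different groups on it: O9, one hydrogen, the aryl ring and a second vinyl group. In that vinyl group C6 sits on C2 and is double-bonded to C3, again a methylene end. So C2 is a stereocentre, drawn as one enantiomer. The aryl ring is a benzene ring with one chlorine, meta to the ring carbon that holds C2.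

Going around, the reacting atoms form a ring of six atoms: C2, O9, C5, C4, C3, C6. The transition state is a chair. Four further bonds in that ring change order: C5-O9 rises to a double bond, C2-C6 rises to a double bond, C4-C5 drops to a single bond and C6-C3 drops to a single bond.

The product, `Clc1cccc(/[CH:2]=[CH:6]/[CH2:3][CH2:4][CH:5]=[O:9])c1`, is an open-chain aldehyde. Reading along its chain of five carbons: C5 is the aldehyde carbon, with its one hydrogen kept and O9 now the carbonyl oxygen. C4 and C3 are neighbouring methylene groups. C6 and C2 share the new double bond, drawn trans, with one hydrogen each. The aryl ring stays on C2, at the opposite end of the chain from the aldehyde, and the chlorine stays meta on its ring. The stereocentre at C2 is gone.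

43 reactions that we have computed ourselves make up a card of this reaction's class: each, as drawn, a Claisen-type [3,3]-sigmatropic rearrangement of an allyl vinyl or allyl aryl ether, sulfide or amine, each with a path that joins its two ends; all of them are computed here along the path that passes through a chair-shaped saddle point and forms the new stereogenic double bond in the (E) form, and start from a 4-substituted allyl vinyl ether. At ωB97M-V/def2-TZVP//B3LYP-D3(BJ)/def2-SVP in the gas phase, all energies are electronic; a barrier counts from the minimum at the reactant end of the path. From 27.7 kcal/mol to 30.9 kcal/mol run the middle eight tenths of the card's barriers; the median of all is 29.3 kcal/mol. With each member left out in turn, the median of the others misses its barrier by 1.2 kcal/mol on the mean and comes within two kcal/mol for 86% of them. For this reaction the estimate, the median of the other members, is 29.3 kcal/mol. Its calculated barrier is 29.0 kcal/mol. That lies inside the span of the card's middle eight tenths. The estimate missed by 0.3 kcal/mol, too high; that is smaller than the card's mean error of 1.2 kcal/mol. At the saddle point, C4-C3: between 2.38 Å and 2.52 Å in eight of ten of the card's reactions, 2.48 Å by the card's estimate, 2.49 Å in the calculation; O9-C2: between 1.92 Å and 1.97 Å in eight of ten of the card's reactions, 1.95 Å by the card's estimate, 1.95 Å in the calculation. By how far its bonds have changed, this is a central transition state.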